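`C=C/[CH:3]=[N+:1](/C)[O-:4].FC(F)(F)[C:5]#[CH:9]>>C=C[C@H:3]1[N:1](C)[O:4][CH:9]=[C:5]1C(F)(F)F`

`CC/[CH:3]=[N+:1](/C)[O-:4].FC(F)(F)[C:5]#[CH:9]>>CC[C@@H:3]1[N:1](C)[O:4][CH:9]=[C:5]1C(F)(F)F`

The two reactions drawn here belong to one class: read from left to right, each is a 1,3-dipolar cycloaddition of a nitrone to an alkyne.

Same in both: the alkyne partner, a terminal alkyne with a trifluoromethyl group on C5 and a hydrogen on C9, and the nitrone core, where C3 is double-bonded to N1, N1 carries a methyl group and the plus charge, and O4 sits on N1 with the minus charge. Same bond changes too, for both reactions: C3-C5 forms and O4-C9 forms, and these are the two new bonds. C3-N1 drops to a single bond, C5-C9 drops to a double bond, and the formal charges on N1 and O4 are gone in the drawn product. The one change between the reactions is the group on C3, which also carries a hydrogen: a vinyl group in the vinyl member, an ethyl group in the ethyl member. That group sits directly on a reacting atom, C3, the carbon that gains the new bond to C5, and its own atoms take part in no bond change as drawn. Each product is a neutral five-membered ring running C3, N1, O4, C9, C5, with the methyl group on N1, the trifluoromethyl group on C5, and the vinyl or ethyl group on the now saturated C3.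

Which barrier is the lower is said only for gaps over 1.0 kcal/mol; the numbers compared are electronic energies at B3LYP-D3(BJ)/def2-SVP; a barrier means, for both members, the height above the separated molecules; no structure is optimised anew in the solvent model: the geometries are the gas-phase ones.

In the gas phase the barrier is 4.6 kcal/mol for the vinyl member and 2.3 kcal/mol for the ethyl member: the two lie 2.3 kcal/mol apart, and the ethyl member has the lower barrier.

In a conductor-like polarizable continuum model of toluene one finds a barrier of 6.4 kcal/mol for the vinyl member and of 4.1 kcal/mol for the ethyl member; between the two lies a gap of 2.3 kcal/mol, the ethyl member being the lower.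

Going from the gas phase to the conductor-like model of toluene, the barrier of the vinyl member moves by +1.8 kcal/mol, that of the ethyl member by +1.8 kcal/mol: taken as the ethyl member's barrier less the vinyl member's, the gap is -2.3 kcal/mol before the change and after, no move to the tenth.

Taking the counted pairs of the class together, 266 pairs of 274 reactions, a barrier's move has a median size of 2.2 kcal/mol, a gap's move one of 0.2 kcal/mol, and eight of ten gaps move by no more than 0.4 kcal/mol; 183 of the pairs have a gap that is called in the gas phase: in the conductor-like model of toluene the order is kept in 173 of these, turned round in none and too close to call in 10; this pair is one of those counted.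

Where a further pair of the class comes in, the gap in the gas phase stands for the gap in the conductor-like model of toluene, give or take 0.4 kcal/mol in eight cases of ten; a barrier by itself moves by 2.2 kcal/mol in the median, at least twice as far as a gap (0.2 kcal/mol); these numbers leave aside how near the continuum model comes to the truth.

Here the gap moves by 0.0 kcal/mol and so lies within the 0.4 kcal/mol that eight of ten keep; and the order stands: the lower barrier is the ethyl member's in the gas phase and in the conductor-like model of toluene.

How often such an estimate holds was counted on some computed cases of the class; for further cases it may hold less often.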